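How much of a climb stands between this aryl radical and its new ring? Here is the step as drawn: `[c:8]1c2c3c(c(O)c1OC[CH:1]=[CH2:7])CC[C@@H]3CNC[C@@H]2c1ccccc1>>c12CC[C@@H]3CNC[C@@H](c([c:8]4c(OC[C@@H:1]4[CH2:7])c2O)c13)c1ccccc1`. Read left to right, the step is a five-membered ring closure by an aryl radical on an allyl group.

Take the reactant. C8 is the benzene-ring carbon with the open valence: it carries neither hydrogen nor substituent. One ring neighbour of C8 bears the ether oxygen, and from that oxygen a methylene runs to C1, which is double-bonded to the terminal carbon C7. The other ring neighbour of C8 bears a carbon with a phenyl group, a member of the ring that holds the amine nitrogen. A hydroxy group sits on the benzene ring next to the ether carbon.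

Now the bonds. C1-C8 is the one new bond, and no bond breaks as drawn. C7-C1 turns into a single bond, and in the product the open valence sits on C7, a methylene carbon. The new ring holds the oxygen and shares an edge with the benzene ring.

Two things are open. How close do C1 and C8 stand at the transition state? How much has the double bond between C7 and C1 stretched there?

The new bond comes out with a C1-C8 separation of 2.27 Å at the saddle, beside C1-C8 at 1.54 Å at the end of the path. For the alkene bond, the three structures have C7-C1 at 1.32 Å at the path's reactant end, C7-C1 at 1.35 Å in the transition structure and C7-C1 at 1.48 Å at the product end.

What does that geometry cost? For the energies, gas-phase free energy (low modes after Grimme, 1 atm and 298 K) is meant, measured from the minimum on the reactant side. Both geometries and energies were produced by the neural network potential OrbMol v2. Closing the ring faces a barrier of 3.7 kcal/mol. For the whole step the calculation arrives at a reaction energy of -26.7 kcal/mol between the two end minima. A single initial conformer lies behind the barrier. The potential stands in for ωB97M-V/def2-TZVPD.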